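In `F[B-:5](F)([CH2:4][CH:3]=[CH2:9])[N+:6](C1CC1)=[CH2:7]>>F[B:5](F)[N:6](C1CC1)[CH2:7][CH2:9][CH:3]=[CH2:4]`, the bond to be made is C9-C7 and the bond to be broken is C4-B5.

The step drawn here, read from left to right, is a transfer of the allyl group from boron to the imine carbon within the adduct of an allylborane with an imine, over a ring of six, giving an aminoborane.

What sits at boron in the reactant? B5 carries a formal negative charge. It bears two fluorine atoms, the methylene carbon C4 of the allyl group, and N6.

What sits at nitrogen? N6 carries the formal positive charge. Besides B5, it bears a cyclopropyl group and a double bond to C7, which is a methylene carbon.

Where is the double bond of the allyl group? The chain runs from C4 through C3 to the methylene end C9, and the double bond lies between C3 and C9.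

Which further bonds change as drawn? C9-C3 drops to a single bond, C3-C4 rises to a double bond, and N6-C7 drops to a single bond.

Which atoms react at the saddle point? There, C4, C3, C9, C7, N6 and B5 form a ring of six atoms, and its shape is a boat.

What is new in the product? C7 and C9 are now methylene carbons joined to each other, and C4 is now the methylene end of a terminal double bond. B5 now bears two fluorine atoms and N6, while N6 bears B5, the cyclopropyl group and C7. Both atoms are formally neutral.

In this class one molecule passes through the saddle point; its barriers here are measured from the reactant at its lowest located minimum, at B3LYP-D3(BJ)/def2-SVP, on that level's own geometries and harmonic frequencies, the gas ideal at 1 atm, 298.15 K. The Gibbs free energy of activation is the electronic barrier plus the changes in zero-point energy and thermal enthalpy, plus the entropy term, which is minus the temperature times the change in entropy. The correction of +2.1 kcal/mol carries this step's electronic barrier, 11.5 kcal/mol, to the barrier in free energy, 13.6 kcal/mol. With 192 of the class's steps counted the median correction is +1.6 kcal/mol; four in five range from +1.0 kcal/mol to +2.4 kcal/mol; the step told here lies inside that range. On a further step of the class add 1.6 kcal/mol to the electronic barrier and keep a margin of 0.8 kcal/mol: that held in at least four of five counted steps. The rule's answer for this step is 13.1 kcal/mol, the calculated barrier 13.6 kcal/mol; they part by 0.5 kcal/mol: inside the margin.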